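`C[C:6]1(C)[C:7](=O)[O:5][C@@H:1]1c1ccncc1>>C[C:6](C)=[CH:1]c1ccncc1.O=[C:7]=[O:5]`

`CC[C@H:1]1[O:5][C:7](=O)[C:6]1(C)C>>CC[CH:1]=[C:6](C)C.O=[C:7]=[O:5]`

Read from left to right, both reactions drawn here are of one class: each is a loss of carbon dioxide from a beta-lactone ([2+2] cycloreversion to an alkene).

The 4-pyridyl member and the ethyl member share one skeleton, a four-membered lactone ring. Going round it by the labels, C1 is bound to O5, O5 to C7, C7 to C6, and C6 back to C1. C7 is the carbonyl carbon, C6 carries two methyl groups, and C1 carries one hydrogen. The bond changes as drawn are identical in both reactions: C6-C7 breaks and C1-O5 breaks, so the ring opens at two opposite edges. No bond forms between atoms that were not already joined. Instead, C6-C1 rises to a double bond, and O5-C7 rises to a double bond. The one group that is changed stands on C1, directly on a reacting atom, which gives up O5 and keeps C6 as its double-bond partner. In the 4-pyridyl member this group is a six-membered ring with one nitrogen, bound through the carbon across the ring from that nitrogen; in the ethyl member it is a two-carbon chain, bound through its methylene carbon. Each reaction gives carbon dioxide, built from C7, O5 and the carbonyl oxygen, and an alkene, whose C6 end bears the two methyl groups and whose C1 end bears the hydrogen and the changed group.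

Two barriers that lie 1.0 kcal/mol or less apart count as too close to call; the level B3LYP-D3(BJ)/def2-SVP and the gas phase apply to every barrier here; for either member a barrier is the height above the reactant at its lowest located minimum; no structure is optimised anew for the other kind of energy: geometries and harmonic frequencies are those of B3LYP-D3(BJ)/def2-SVP; 298.15 K and 1 atm, ideal gas, are the conditions of the free energies. In electronic energy the calculation gives 39.3 kcal/mol for the 4-pyridyl member and 35.7 kcal/mol for the ethyl member: the ethyl member has the lower barrier, by 3.6 kcal/mol. For the 4-pyridyl member the barrier in free energy is 36.0 kcal/mol, for the ethyl member it is 32.5 kcal/mol, a gap of 3.5 kcal/mol with the ethyl member as the lower. The barriers move by -3.3 kcal/mol for the 4-pyridyl member and by -3.2 kcal/mol for the ethyl member between electronic energy and free energy; taken as the ethyl member's barrier less the 4-pyridyl member's, the gap is -3.6 kcal/mol in electronic energy and -3.5 kcal/mol in free energy, a move of 0.1 kcal/mol. Across 196 counted pairs of 106 reactions in this class, the median size of a barrier's move is 3.1 kcal/mol, that of a gap's move 0.3 kcal/mol; 0.7 kcal/mol or less is the move of eight gaps in ten; the order that is called in electronic energy, in 151 pairs, stands in free energy in 142, is turned round in none and is too close to call in 9; this pair is among those counted. When a further pair of the class is taken up, the gap in electronic energy stands for the gap in free energy, give or take 0.7 kcal/mol in eight cases of ten; a barrier by itself moves by 3.1 kcal/mol in the median, at least twice as far as a gap (0.3 kcal/mol); these numbers are on the change of the kind of energy alone, not on how true the harmonic treatment is. Worked on this pair: a move of 0.1 kcal/mol, within the allowance of 0.7 kcal/mol; the pair's order holds: the ethyl member has the lower barrier in electronic energy and in free energy.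

How often such an estimate holds was counted on some computed cases of the class; for further cases it may hold less often.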